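Start at the reactant end of the path, with every bond still as drawn. The reactant is `O=[CH:5][C:9](O)(N[CH:8]=[O:3])[OH:1]`, the product `O=[CH:5][CH:8](N[C:9](O)=[O:1])[OH:3]`. What can be read from these two structures alone? C9 carries two hydroxyl groups, the nitrogen and the aldehyde carbon C5. The nitrogen links C9 to the formyl carbon C8, which is double-bonded to O3. In the product the aldehyde group stands on C8, and the former H1 stands on O3.

Which bonds must change, then? C9-C5 breaks and C8-C5 forms: the aldehyde group moves across the nitrogen from one carbon to the other. O1-H1 breaks and O3-H1 forms: the hydrogen moves between the two oxygens. C9-O1 rises to a double bond, and C8-O3 drops to a single bond. The reacting atoms C5, C9, O1, H1, O3 and C8 form a ring of six atoms at the transition state.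

A drawing says nothing about timing or cost, and a sceptic has to ask for both. Does the carbon shift go along with the hydrogen transfer, or is there an order between them? Where on the path does the transition state lie? How high is it?

Before any number can be trusted, its meaning has to be fixed. For the bonds, bond orders are Wiberg bond orders in the IAO basis and charges are IAO charges. For the energies, what follows is electronic energy at B3LYP-D3(BJ)/def2-SVP in the gas phase wherever nothing else is named, with each barrier counted from the minimum at the reactant end of the path.

Now to the path itself. The thing to check near the start of the stretch is the distance of C5 from each of its two carbon partners, and the oxygen that holds H1. The calculation finds that 4% into the stretch of the path in which the bonds change, the electronic energy at B3LYP-D3(BJ)/def2-SVP in the gas phase stands at 50.5 kcal/mol above the minimum at the reactant end of the path; C8-C5 is 2.34 Å long (bond order 0.05), O3-H1 is 1.79 Å long (0.09), C9-C5 is 1.93 Å long (0.65), O1-H1 is 0.98 Å long (0.76).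

The next thing to know is where the top of the path sits. In the computed path, the transition state lies at 39% of the stretch of the path in which the bonds change. How is that position to be judged? By the calculation's own count, judged by how far the bond changes have come, the transition state is early.

What does the top cost? The path's own level yields a 69.1 kcal/mol barrier in electronic energy above the minimum at the reactant end of the path at B3LYP-D3(BJ)/def2-SVP in the gas phase. A second functional on the same geometry is a fair test of that number, and it returns a 70.9 kcal/mol barrier in electronic energy above the minimum at the reactant end of the path at ωB97M-V/def2-TZVP//B3LYP-D3(BJ)/def2-SVP in the gas phase.

Beyond the top, the same four bonds deserve a second look. Where does C5 stand between C9 and C8 now, and has H1 left O1? At the middle of the stretch, 50% into the stretch of the path in which the bonds change, the electronic energy at B3LYP-D3(BJ)/def2-SVP in the gas phase stands at 66.2 kcal/mol above the minimum at the reactant end of the path; C8-C5 is 2.02 Å long (bond order 0.51), O3-H1 is 1.53 Å long (0.23), C9-C5 is 2.30 Å long (0.13), O1-H1 is 1.07 Å long (0.60).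

One more check concerns the two bonds to H1 as a pair. For them, along the path O1-H1 and O3-H1 change together. A marker for each is available: O1-H1 is half changed at 65% of the stretch of the path in which the bonds change, and O3-H1 is half changed at 65% of that stretch.

Is there any pause on the way, any division of the path into parts? According to the calculation, along the path the bonds change in one stage.

That leaves the question of order between the carbon shift and the hydrogen transfer. The marker for the breaking carbon-carbon bond comes in here: C9-C5 is half changed at 25% of the stretch of the path in which the bonds change. As for the sequence, along the path O1-H1 lags behind C9-C5.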